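Question: what does the step `O=C1CC[N+:3](=[CH2:9])[N-:4]1.COC[C:6]#[CH:7]>>COC[C:6]1=[CH:7][N:4]2C(=O)CC[N:3]2[CH2:9]1` do to its bonds, and what is its barrier? The five-membered ring of `O=C1CC[N+:3](=[CH2:9])[N-:4]1` holds N3 and N4 bonded to each other: N3 carries the formal positive charge and a double bond to the methylene carbon C9, and N4 carries the formal negative charge and is bonded to the ring's carbonyl carbon. In `COC[C:6]#[CH:7]` the triple bond C6-C7 ends in a hydrogen on C7, and C6 bears a methoxymethyl group. As drawn, from left to right, this step is a 1,3-dipolar cycloaddition of an azomethine imine to an alkyne. Two bonds form: C9-C6 joins the methylene carbon to the substituted alkyne carbon, and N4-C7 joins the negatively charged nitrogen to the terminal alkyne carbon. C9-N3 drops to a single bond, and C6-C7 is a double bond in the product. The new ring is five-membered, is made of N3, N4, C7, C6 and C9, and shares N3 and N4 with the ring already present. In it C6 bears the methoxymethyl group, C7 its hydrogen and C9 two hydrogens, and both nitrogens are neutral, each with three bonds. On geometries from B3LYP-D3(BJ)/def2-SVP throughout: electronic energies in the gas phase, with barriers from the separated molecules. At B3LYP-D3(BJ)/def2-SVP this step's barrier is 3.7 kcal/mol, at ωB97M-V/def2-TZVP 8.4 kcal/mol: a move by +4.7 kcal/mol. In its class 392 steps are computed alike, median move +5.2 kcal/mol; eight of ten are found in the span from +4.0 kcal/mol to +6.7 kcal/mol: this step lies inside that span. Take what B3LYP-D3(BJ)/def2-SVP gives for the barrier of a next step computed alike, add the class's median, and the result estimates the ωB97M-V/def2-TZVP barrier within an allowance of 1.5 kcal/mol: the sum lay that near in eight of ten or more of the steps counted. Left as they are, this step's two barriers are 4.7 kcal/mol apart; adding the median gives 8.9 kcal/mol and leaves 0.5 kcal/mol: within the allowance. This step is one of the 392 steps counted.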